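`[CH2:1]=[N+:6]=[N-:7].C[C:8](C=O)=[CH2:2]>>C[C@@:8]1(C=O)[CH2:1][N:6]=[N:7][CH2:2]1`

`[CH2:1]=[N+:6]=[N-:7].C[C:8]([N+](=O)[O-])=[CH2:2]>>C[C@@:8]1([N+](=O)[O-])[CH2:1][N:6]=[N:7][CH2:2]1`

The two reactions drawn here belong to one class: read from left to right, each is a 1,3-dipolar cycloaddition of a diazo compound to an alkene.

In the formyl member and the nitro member alike, diazomethane, with its chain of C1, N6 and N7, meets an alkene whose double bond joins the methylene carbon C2 to the substituted carbon C8, and C8 also carries a methyl group. Two new bonds form: C1-C8 joins the diazo carbon to the substituted alkene carbon, and N7-C2 joins the terminal nitrogen to the methylene carbon. C1-N6 and C8-C2 each drop to a single bond, and no atom leaves either molecule. The one group that is changed stands directly on C8, an atom that gains a bond: it is a formyl group in the formyl member and a nitro group, attached through its nitrogen, in the nitro member. Each product is a five-membered ring of C8, C1, N6, N7 and C2, with N6 and N7 doubly bonded and C8 bearing the methyl group and the changed group.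

Both members' barriers are counted from the separated molecules; a gap is called only where it is larger than 1.0 kcal/mol; every barrier below is computed at B3LYP-D3(BJ)/def2-SVP in the gas phase; one set of geometries, from B3LYP-D3(BJ)/def2-SVP, serves both kinds of energy, and the harmonic frequencies come from there too; the free energies are for 298.15 K, each molecule taken as an ideal gas at 1 atm; at the saddle point the two molecules move as one: of two molecules' translation and rotation only one molecule's is left, and the free energy counts that loss where the electronic energy does not. In electronic energy one finds a barrier of 11.8 kcal/mol for the formyl member and of 9.6 kcal/mol for the nitro member; the nitro member's is the lower by 2.2 kcal/mol. The formyl member's barrier stands at 25.5 kcal/mol and the nitro member's at 23.7 kcal/mol in free energy: the nitro member has the lower barrier, by 1.8 kcal/mol. Between electronic energy and free energy the two barriers move by +13.7 kcal/mol (the formyl member) and +14.1 kcal/mol (the nitro member); the nitro member's barrier less the formyl member's makes a gap of -2.2 kcal/mol before the change and of -1.8 kcal/mol after, a move of 0.4 kcal/mol. For the 122 pairs counted in this class, which 139 reactions make up, 13.7 kcal/mol is the median size of a barrier's move and 0.5 kcal/mol that of a gap's; eight of ten gaps move by 1.0 kcal/mol or less; of the 102 pairs whose gap is called in electronic energy, the order in free energy is the same in 99, the reverse in none and too close to call in 3; this pair is one of those counted. As for a further pair of this class, the estimate of the gap in free energy is the gap in electronic energy, to within 1.0 kcal/mol in eight cases of ten; the barriers themselves move at least twice as far: 13.7 kcal/mol in the median against 0.5 kcal/mol; these numbers leave aside how near the harmonic treatment comes to the truth. The gap of this pair moves by 0.4 kcal/mol, which lies within the 1.0 kcal/mol that covers eight cases of ten; the order of the two holds, with the nitro member the lower in electronic energy as in free energy.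

How often such an estimate holds was counted on some computed cases of the class; for further cases it may hold less often.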